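`COC(=O)[C:3](C(C)=O)=[N+:5]=[N-:7].c1cc([C:8]#[CH:9])co1`

The diazo carbon C3 carries two carbonyl groups, a methyl ester group and an acetyl group, and it is double-bonded to N5, which leads on to the terminal nitrogen N7. In the other partner, the alkyne carbon C8 carries a furan ring, while the terminal alkyne carbon C9 carries a hydrogen. The reaction as drawn is `COC(=O)[C:3](C(C)=O)=[N+:5]=[N-:7].c1cc([C:8]#[CH:9])co1>>COC(=O)[C@@:3]1(C(C)=O)[N:5]=[N:7][C:8](c2ccoc2)=[CH:9]1`. The step drawn here, read from left to right, is a 1,3-dipolar cycloaddition of a diazo compound to an alkyne. In the drawing, C3-C9 and N7-C8 form, and C3, N5, N7, C8 and C9 close a ring of five atoms. C3-N5 drops to a single bond, and the triple bond C9-C8 becomes a double bond. C3 ends up bonded to four different neighbours.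

The forecaster reasoned that the ester and acetyl groups would draw density from the dipole and make it a sluggish partner. The forecaster expected ring formation to cost the delocalisation of negative charge into both carbonyls. It reasoned that this loss and the full substitution at C3 would push the barrier above that of a simple diazo compound with a bare alkyne. The forecaster reasoned that two new sigma bonds would repay the alkyne pi bond and the weak bonding of the dipole. It argued that the well-stabilised dipole and a quaternary C3 would temper the energy released.

For the energies that follow, unless the sentence names something else, read every energy as electronic energy at ωB97M-V/def2-TZVP on geometries from B3LYP-D3(BJ)/def2-SVP in the gas phase and every barrier as measured from the separated molecules. The climb to the saddle point comes out as a 25.3 kcal/mol barrier in electronic energy above the separated molecules at ωB97M-V/def2-TZVP//B3LYP-D3(BJ)/def2-SVP in the gas phase. On the height of this step, the blind forecast of 22.0 kcal/mol for the barrier in electronic energy above the separated molecules at ωB97M-V/def2-TZVP//B3LYP-D3(BJ)/def2-SVP in the gas phase proved 3.3 kcal/mol too low.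

The count can also begin at the complex of the two partners, the minimum at the reactant end of the path. From that complex the calculation gives a 27.3 kcal/mol barrier in electronic energy above the complex of the two partners at ωB97M-V/def2-TZVP//B3LYP-D3(BJ)/def2-SVP in the gas phase. For the distance between the two zeros at the level of the geometries, counted from the complex of the two partners the barrier in electronic energy at B3LYP-D3(BJ)/def2-SVP in the gas phase is 4.9 kcal/mol higher than counted from the separated molecules. Keep basis-set superposition in mind: with a double-zeta basis, partners that sit close use each other's basis functions, so the complex and the saddle point both come out a few kcal/mol too low relative to the separated molecules.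

The next question concerns the method, with the structures kept fixed. In the calculation, one set of structures, the saddle point and the minima on both sides as optimised at B3LYP-D3(BJ)/def2-SVP, gives a barrier in electronic energy above the separated molecules in the gas phase of 20.3 kcal/mol at B3LYP-D3(BJ)/def2-SVP, 18.6 kcal/mol at B3LYP-D3(BJ)/6-31G(d), 23.9 kcal/mol at B3LYP-D3(BJ)/def2-TZVP, 19.6 kcal/mol at PBE0-D3(BJ)/def2-SVP and 25.3 kcal/mol at ωB97M-V/def2-TZVP. Measured against the level of the geometries, from B3LYP-D3(BJ)/def2-SVP to B3LYP-D3(BJ)/6-31G(d)//B3LYP-D3(BJ)/def2-SVP the barrier, counted from the separated molecules, falls by 1.7 kcal/mol; both barriers are in electronic energy in the gas phase. In the same comparison, from B3LYP-D3(BJ)/def2-SVP to B3LYP-D3(BJ)/def2-TZVP//B3LYP-D3(BJ)/def2-SVP the barrier, counted from the separated molecules, rises by 3.6 kcal/mol; both barriers are in electronic energy in the gas phase. Finally, from B3LYP-D3(BJ)/def2-SVP to PBE0-D3(BJ)/def2-SVP//B3LYP-D3(BJ)/def2-SVP the barrier, counted from the separated molecules, moves by 0.7 kcal/mol: the two values count as about the same; both barriers are in electronic energy in the gas phase.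

The step leads to the ring with its new carbon-carbon and nitrogen-carbon bonds. The blind forecast of -35.0 kcal/mol for the reaction energy in electronic energy between the separate, relaxed molecules of the two sides at ωB97M-V/def2-TZVP//B3LYP-D3(BJ)/def2-SVP in the gas phase proved 5.9 kcal/mol too high. The step has a -40.9 kcal/mol reaction energy in electronic energy between the separate, relaxed molecules of the two sides at ωB97M-V/def2-TZVP//B3LYP-D3(BJ)/def2-SVP in the gas phase. The path has a -37.7 kcal/mol reaction energy in electronic energy between the minima at the two ends of the path at ωB97M-V/def2-TZVP//B3LYP-D3(BJ)/def2-SVP in the gas phase. The same path has a -33.6 kcal/mol reaction energy in electronic energy between the minima at the two ends of the path at B3LYP-D3(BJ)/def2-SVP in the gas phase.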